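One reactant is built on a six-membered carbon ring. In `CC(=O)[C:6]1=[CH:11][CH2:9][CH2:8][CH:13]=[C:12]1C`, C6 carries an acetyl group and its neighbour C12 carries a methyl group. C6 is double-bonded to C11 and C12 to C13, so both ring double bonds start from the substituted pair of atoms. The remaining ring atoms, C9 and C8, are joined to each other and form the saturated part of the ring: C9 holds H9 and C8 holds H8. C9 is bonded to C11 and C8 to C13, so the two ends of that saturated part are unlike: the route from C9 to the acetyl group runs through C11 and C6, and the route from C8 to the methyl group runs through C13 and C12. The partner `N#C/[CH:4]=[CH:10]/C#N` is simpler. C4 and C10 are joined by a double bond, each carries one cyano group and one hydrogen, and the two cyano groups stand trans across that bond, so its two ends are alike as drawn.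

The products as drawn are `CC(=O)[c:6]1[cH:11][cH:9][cH:8][cH:13][c:12]1C`, a benzene ring that keeps the acetyl group on C6 and the methyl group on C12, and `N#C[CH2:4][CH2:10]C#N`, in which C4 holds the former H9 and C10 holds the former H8. As drawn, from left to right, this step is a transfer of two hydrogens from a dihydroarene to an alkene, drawn as one step. Two bonds break, H9-C9 and C8-H8, and two form, H9-C4 and H8-C10, while C4-C10 drops to a single bond.

Throughout, the bond orders are of Wiberg's kind, in the IAO basis. Does the unlike substitution of the ring pull H9-C9 and C8-H8 apart in time, and do H9-C4 and H8-C10 keep pace with each other? Along the path H9-C9 and C8-H8 change together, and along the path H9-C4 and H8-C10 change together. The path has a single stage.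

For the energies that enter from here on, the level is B3LYP-D3(BJ)/def2-SVP in the gas phase, the energies are given in electronic energy and a barrier is counted from the complex of the two partners, unless something else is named. The atoms to look at on the path are H9 and H8, with C9 and C8 on the ring and C4 and C10 on the alkene: 1% of the way along the stretch of the path in which the bonds change, the electronic energy at B3LYP-D3(BJ)/def2-SVP in the gas phase lies 15.4 kcal/mol above the complex of the two partners; H9-C4 measures 1.98 Å (bond order 0.05), H8-C10 measures 2.03 Å (0.04), H9-C9 measures 1.11 Å (0.88), C8-H8 measures 1.11 Å (0.89).

Where on the path does the transition state lie? 50% of the stretch of the path in which the bonds change lies before the transition state, and judged by how far the bond changes have come, the transition state is early. How high does it stand? The climb to it comes out as a 29.5 kcal/mol barrier at B3LYP-D3(BJ)/def2-SVP in the gas phase, in electronic energy, above the complex of the two partners, set beside a 38.7 kcal/mol barrier at ωB97M-V/def2-TZVP//B3LYP-D3(BJ)/def2-SVP in the gas phase, in electronic energy, above the complex of the two partners. At that saddle point, which bond of each pair has come further? At the transition state, H9-C4 and H8-C10 are about equally far along, and H9-C9 and C8-H8 are about equally far along at the transition state.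

Look again at C4 and C10, and at the ring atoms C9 and C8: 95% of the way along the stretch of the path in which the bonds change, the electronic energy at B3LYP-D3(BJ)/def2-SVP in the gas phase lies 14.7 kcal/mol below the complex of the two partners; H9-C4 measures 1.09 Å (bond order 0.85), H8-C10 measures 1.10 Å (0.86), H9-C9 measures 1.83 Å (0.06), C8-H8 measures 1.85 Å (0.06). From the point at 95% of that stretch the energy has 25.8 kcal/mol yet to fall to the minimum at the product end of the path. The step as a whole comes to a reaction energy of -40.5 kcal/mol at B3LYP-D3(BJ)/def2-SVP in the gas phase, in electronic energy, between the minima at the two ends of the path.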